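`Clc1cccc([C:3]#[N+:4][CH-:1][C:5]2=[C:10]([CH3:7])CCC2)c1>>Clc1cccc(/[CH:3]=[N:4]/[CH:1]=[C:5]2/CCC[C:10]2=[CH2:7])c1`

`CCC[C:3]#[N+:4][CH-:1][C:5]1=[C:10]([CH3:7])CCC1>>CCC/[CH:3]=[N:4]/[CH:1]=[C:5]1/CCC[C:10]1=[CH2:7]`

One class holds both reactions shown: taken from left to right as drawn, either one is a [1,6] shift of hydrogen from a methyl group, cis to the dipole on the far carbon of the vinyl group, to the nitrile carbon of a C-vinyl nitrile ylide, giving a 2-azatriene.

The single change between the two reactions is the group on C3: a 3-chlorophenyl ring in the 3-chlorophenyl member, a straight propyl chain in the propyl member. The left-hand side of each is a chain of C3, N4 and C1 with a triple bond at the C3 end; N4 carries a formal positive charge and C1 a formal negative one. C1 is a CH carbon attached to C5, and C5 is doubly bonded to C10 inside a five-membered ring. C10 carries the methyl carbon C7, and H7 is one of the three hydrogens of that methyl group. The right-hand side of each is a neutral molecule with no formal charges. The new bond is H7-C3, and the bond that is gone is H7-C7. The triple bond of the left-hand side stands as a double bond on the right-hand side. C7-C10 rises to a double bond, which makes C7 a methylene end on the ring. C5-C1 rises to a double bond, and C10-C5 drops to a single bond. The changed group sits on C3 on both sides, so it stands on an atom whose bonds change: C3 carries that group and the former H7 on the right-hand side.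

Lower means more negative or less positive, and a lower member is named only where the two differ by more than 1.0 kcal/mol; what is compared throughout is the electronic reaction energy in the gas phase; at neither level is a structure relaxed again: reactants and products stand as optimised at B3LYP-D3(BJ)/def2-SVP; for both members the reaction energy is taken between the reactant and the product, each at its lowest located minimum, right-hand side less left-hand side.

The reaction energies at B3LYP-D3(BJ)/def2-SVP are -22.2 kcal/mol (the 3-chlorophenyl member) and -20.0 kcal/mol (the propyl member): the 3-chlorophenyl member is lower in reaction energy by 2.2 kcal/mol.

The 3-chlorophenyl member's reaction energy at ωB97M-V/def2-TZVP amounts to -24.8 kcal/mol, the propyl member's to -23.8 kcal/mol, 1.0 kcal/mol from each other: no lower member is named.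

Run the propyl member's reaction forwards and the 3-chlorophenyl member's backwards, on paper: the energy of that exchange is the propyl member's reaction energy less the 3-chlorophenyl member's.

As the level changes, the 3-chlorophenyl member's reaction energy shifts by -2.6 kcal/mol, the propyl member's by -3.8 kcal/mol; the difference reads +2.2 kcal/mol at B3LYP-D3(BJ)/def2-SVP and +1.0 kcal/mol at ωB97M-V/def2-TZVP and so changes by 1.2 kcal/mol.

For this class the count runs over 123 pairs, which draw on 113 reactions: a reaction energy shifts by 3.7 kcal/mol in the median, a difference by 0.7 kcal/mol (sizes only); eight in ten differences change by 1.2 kcal/mol at most; a lower member can be named at B3LYP-D3(BJ)/def2-SVP in 88 pairs: at ωB97M-V/def2-TZVP the same member is lower in 69, the other in none, and the call is too close in 19; this pair is one of the pairs counted for the class.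

In the case of one more pair from this class, take the difference as it stands at B3LYP-D3(BJ)/def2-SVP and use that value at ωB97M-V/def2-TZVP: eight pairs out of ten stay within 1.2 kcal/mol; the ranking is kept in 69 of 88 ranked pairs; one reaction energy alone shifts by 3.7 kcal/mol in the median, at least double the 0.7 kcal/mol of a difference; the counts compare one setting with the other and give no verdict on either level.

In this pair the difference changes by 1.2 kcal/mol, within the rule's 1.2 kcal/mol; at B3LYP-D3(BJ)/def2-SVP the lower reaction energy belongs to the 3-chlorophenyl member; at ωB97M-V/def2-TZVP the call is too close.

How often such an estimate holds was counted on some computed cases of the class; for further cases it may hold less often.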